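In `N[C:3](O)=[O:1].C/[CH:5]=[CH:6]/C>>C[C@@H:5]1[C@:3](N)(O)[O:1][C@H:6]1C` the bonds change inside a ring of four reacting atoms at the saddle point: C3, O1, C6 and C5. A carbon-carbon bond forms, a carbon-oxygen bond forms, a carbon-carbon double bond becomes a single bond and a carbon-oxygen double bond becomes a single bond: this step and the other members of its class, steps that start from two molecules, taken from a public data set and computed anew, share this pattern of bonds. The class takes in which changing bonds share an atom and leaves out all else in a structure; in size the members go up to 10 non-hydrogen atoms.

What are the two molecules? One is `N[C:3](=[O:1])O`, carbamic acid. Its carbon, C3, bears an amino group and a hydroxyl group and is double-bonded to the oxygen O1. The other is `C/[CH:5]=[CH:6]/C`, a butene. Its double bond joins C5 and C6, each of which bears one methyl group and one hydrogen, and the two methyl groups stand trans across that bond.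

Which atoms of the one molecule meet which atoms of the other? C5 meets the carbon C3, and C6 meets the oxygen O1. The new bond C5-C3 forms and the new bond C6-O1 forms in the same step. C6-C5 drops to a single bond, and C3-O1 drops to a single bond.

What is new in `C[C@@H:6]1[O:1][C@@:3](N)(O)[C@H:5]1C`? It holds one new ring, closed by those two new bonds. C3 is now a saturated ring carbon bearing the amino and hydroxyl groups, O1 is the ring oxygen linking C3 to C6, and C5 and C6 are ring carbons bearing one methyl group each.

In this class two molecules meet at the saddle point; its barriers here are measured from the separated molecules, at B3LYP-D3(BJ)/def2-SVP, gas phase, on that level's own geometries and harmonic frequencies. No vibration is ever at rest; what all of them keep at absolute zero is the zero-point energy, and its change enters the barrier. With zero-point energy the barrier of this step reads 61.8 kcal/mol, in electronic energy 61.2 kcal/mol: they differ by the correction, +0.6 kcal/mol. Among 181 steps of this class the correction runs from +0.1 kcal/mol to +2.0 kcal/mol in four cases of five, with +1.0 kcal/mol as its median; the step told here lies inside that range. The rule to carry over: electronic barrier plus 1.0 kcal/mol gives the barrier with zero-point energy, within 1.0 kcal/mol for at least four in five counted steps. Tried on this step: 61.2 kcal/mol and 1.0 kcal/mol add up to 62.2 kcal/mol; the calculation gives 61.8 kcal/mol: 0.4 kcal/mol off, inside the margin.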